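`O=[C:3]1[CH2:8][C@H:1](c2ccncc2)[O:5]1`

Notes to self: two four-membered rings with one group swapped. Both reactants share a ring of C1, C8, C3 and O5, with C3 as the carbonyl carbon and O5 bridging C3 to C1. The 4-pyridyl member is `O=[C:3]1[CH2:8][C@H:1](c2ccncc2)[O:5]1`, its pyridine ring bonded straight to C1 through the ring carbon opposite the nitrogen. The trifluoroacetyl member is `O=C(C(F)(F)F)[C@@H:1]1[CH2:8][C:3](=O)[O:5]1`, with a ketone carbon bonded straight to C1 and a trifluoromethyl group on that ketone carbon. So the change sits on an atom that loses a bond, and C8 next door carries only hydrogens.

The step as drawn for the first member is `O=[C:3]1[CH2:8][C@H:1](c2ccncc2)[O:5]1>>O=[C:3]=[O:5].c1cc([CH:1]=[CH2:8])ccn1`. C8-C3 breaks and C1-O5 breaks, while C8-C1 rises to a double bond and O5-C3 rises to a double bond. Out come carbon dioxide and an alkene. The trifluoroacetyl member breaks the same two bonds.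

The forecaster reasoned that the transition state would carry positive charge on C1 and negative charge on O5. It thought the group on C1 would matter mostly through accepting or refusing that positive charge. The forecaster expected the 4-pyridyl ring to spread the charge through its pi system. The forecaster judged that the trifluoroacetyl group would pull density away from C1 just when C1 needed it. The forecaster expected the 4-pyridyl member to have the lower barrier, and it guessed a definite size for the gap.

The level is ωB97M-V/def2-TZVP//B3LYP-D3(BJ)/def2-SVP in the gas phase and the energies are given in electronic energy, unless something else is named; a barrier is counted from the reactant at its lowest located minimum. The blind forecast that the 4-pyridyl member would have the lower barrier holds: the barrier in electronic energy above the reactant at its lowest located minimum at ωB97M-V/def2-TZVP//B3LYP-D3(BJ)/def2-SVP in the gas phase for the trifluoroacetyl member, 45.5 kcal/mol, is higher than that for the 4-pyridyl member, 42.0 kcal/mol. On the size of the gap: the blind forecast of 6.0 kcal/mol for the gap by which the 4-pyridyl member would lie below the other, both barriers taken in electronic energy above the reactant at its lowest located minimum at ωB97M-V/def2-TZVP//B3LYP-D3(BJ)/def2-SVP in the gas phase, came out 2.5 kcal/mol too large. The barrier in electronic energy above the reactant at its lowest located minimum at ωB97M-V/def2-TZVP//B3LYP-D3(BJ)/def2-SVP in the gas phase of the trifluoroacetyl member lies 3.5 kcal/mol above that of the 4-pyridyl member. For comparison, the barrier in electronic energy above the reactant at its lowest located minimum at B3LYP-D3(BJ)/def2-SVP in the gas phase for the 4-pyridyl member, 35.2 kcal/mol, is lower than that for the trifluoroacetyl member, 39.3 kcal/mol.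

Now the saddle points. Bond orders are Wiberg bond orders in the IAO basis and charges are IAO charges, at B3LYP-D3(BJ)/def2-SVP. The group stands on C1, and the bond to ask about now is C1-O5. C1-O5 at the transition state of the trifluoroacetyl member, 2.10 Å, is shorter than that bond at the transition state of the 4-pyridyl member, 2.20 Å. Then the other breaking bond: C8-C3 at the transition state of the trifluoroacetyl member, 1.81 Å, is longer than that bond at the transition state of the 4-pyridyl member, 1.75 Å. Inside each member, C1-O5 is further along than C8-C3 at the transition state of the 4-pyridyl member, and C1-O5 is further along than C8-C3 at the transition state of the trifluoroacetyl member. Along the path, the transition state is central in both members.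

Charges next. At the two ends of C1-O5, the charge on C1 at the transition state of the trifluoroacetyl member, 0.03 e, is more negative than that at the transition state of the 4-pyridyl member, 0.09 e, and the charge on O5 at the transition state of the trifluoroacetyl member, -0.48 e, is more positive than that at the transition state of the 4-pyridyl member, -0.51 e. At the two ends of C8-C3, the charge on C8 at the transition state of the 4-pyridyl member, -0.37 e, and that at the transition state of the trifluoroacetyl member, -0.37 e, are about the same, and the charge on C3 at the transition state of the trifluoroacetyl member, 0.60 e, is more positive than that at the transition state of the 4-pyridyl member, 0.57 e.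

Where the step ends, the reaction energy in electronic energy between the separate, relaxed molecules of the two sides at ωB97M-V/def2-TZVP//B3LYP-D3(BJ)/def2-SVP in the gas phase for the 4-pyridyl member, -10.2 kcal/mol, is higher than that for the trifluoroacetyl member, -15.1 kcal/mol.

Does the C8-C3 distance at the transition state go along with the barrier in this pair?

In this pair the lower barrier in electronic energy above the reactant at its lowest located minimum at ωB97M-V/def2-TZVP//B3LYP-D3(BJ)/def2-SVP in the gas phase goes with the shorter C8-C3 distance at the transition state.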